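`CS(=O)(=O)[C:6]([CH:3]=[CH2:8])=[CH2:2].O=C1OC[CH:1]=[CH:9]1`

Let us draw the ring of six reacting atoms on the board: C8, C3, C6 and C2 come from the diene `[CH2:8]=[CH:3][C:6](=[CH2:2])S(C)(=O)=O`, and C1 and C9 come from the lactone `O=C1[CH:9]=[CH:1]CO1`. Two new bonds close this ring: C8-C9 forms and C2-C1 forms. Inside the diene, C8-C3 drops to a single bond, C6-C2 drops to a single bond, and C3-C6 rises to a double bond. In the lactone, C9-C1 drops to a single bond. The methylsulfonyl group stands on C6, and the approach we follow is the endo one, leading to `CS(=O)(=O)C1=CC[C@@H]2C(=O)OC[C@@H]2C1`.

How high is the barrier of this one saddle point? Which kind of energy do we quote, and from where do we count? We fix a convention: energies are given in electronic energy at ωB97M-V/def2-TZVP//B3LYP-D3(BJ)/def2-SVP in the gas phase, unless something else is named, and a barrier is counted from the separated molecules. With that in place, the calculation finds a barrier in electronic energy above the separated molecules at ωB97M-V/def2-TZVP//B3LYP-D3(BJ)/def2-SVP in the gas phase that comes to 16.8 kcal/mol.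

Now we turn to the kinds of energy. With the vibrational ground level included we have a barrier in electronic energy with zero-point energy above the separated molecules at ωB97M-V/def2-TZVP//B3LYP-D3(BJ)/def2-SVP in the gas phase that comes to 18.8 kcal/mol. The thermal step then leads to a barrier in enthalpy above the separated molecules at ωB97M-V/def2-TZVP//B3LYP-D3(BJ)/def2-SVP in the gas phase that comes to 17.9 kcal/mol. The free energy of activation is the difference in Gibbs energy between the transition state and the chosen starting point, and it is the quantity that enters the rate constant in transition state theory. For our ring closure the computed value is a barrier in free energy (harmonic, 1 atm) above the separated molecules at ωB97M-V/def2-TZVP//B3LYP-D3(BJ)/def2-SVP in the gas phase that comes to 32.7 kcal/mol. What does the treatment of the low modes do to it? We then obtain a barrier in free energy (low modes after Grimme, 1 atm) above the separated molecules at ωB97M-V/def2-TZVP//B3LYP-D3(BJ)/def2-SVP in the gas phase that comes to 33.1 kcal/mol. And the standard state? Keeping the harmonic treatment, we write down a barrier in free energy (harmonic, 1 M) above the separated molecules at ωB97M-V/def2-TZVP//B3LYP-D3(BJ)/def2-SVP in the gas phase that comes to 30.8 kcal/mol.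

The other question is the starting point of the count. The two partners form a complex on the way in, and that complex is a zero of its own. Counting from it, we get a barrier in electronic energy above the complex of the two partners at ωB97M-V/def2-TZVP//B3LYP-D3(BJ)/def2-SVP in the gas phase that comes to 25.4 kcal/mol. In free energy the optimised structures yield a barrier in free energy (harmonic, 1 atm) above the complex of the two partners at ωB97M-V/def2-TZVP//B3LYP-D3(BJ)/def2-SVP in the gas phase that comes to 29.6 kcal/mol. How far apart do the two zeros lie at the level of the geometry itself? There, counted from the complex of the two partners the barrier in electronic energy at B3LYP-D3(BJ)/def2-SVP in the gas phase is 11.9 kcal/mol higher than counted from the separated molecules. One caution: in a basis of this size each partner borrows the other's basis functions once the two are close, which lowers the complex and the transition state by a few kcal/mol against the separated molecules (basis-set superposition).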